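Question: in the step `N#CC[N:1]=[N+:8]=[N-:9].N#C[CH:4]=[CH2:2]>>N#CC[N:1]1[N:8]=[N:9][CH2:2][C@H:4]1C#N`, which bonds change between which atoms, and what barrier does the calculation give? The azide `N#CC[N:1]=[N+:8]=[N-:9]` carries a cyanomethyl group on N1, and its chain runs from N1 through N8, with a formal plus charge, to N9, with a formal minus charge and no substituent. In the alkene `[CH2:2]=[CH:4]C#N`, C4 carries a cyano group and one hydrogen, and C2 is a methylene end with two hydrogens. The step drawn here, read from left to right, is a 1,3-dipolar cycloaddition of an azide to an alkene. The drawn product is `N#CC[N:1]1[N:8]=[N:9][CH2:2][C@H:4]1C#N`. N1-C4 forms, joining the substituted end of the azide chain to the cyano-bearing carbon, and N9-C2 forms, joining the bare end of the chain to the methylene end. N1-N8 drops to a single bond, and C4-C2 drops to a single bond. A ring of five atoms closes, running N1, N8, N9, C2, C4, and the formal charges are gone. The cyanomethyl group on N1 and the cyano group on C4 now stand on neighbouring ring atoms, and C4 is drawn as a stereocentre with one hydrogen. Barriers are told in electronic energy, at B3LYP-D3(BJ)/def2-SVP; a barrier is counted from the separated molecules; every structure stays as optimised in the gas phase; a solvent model changes the energy alone. The barrier of this step is 12.4 kcal/mol in the gas phase, 13.5 kcal/mol in a conductor-like polarizable continuum model of toluene: a change of +1.1 kcal/mol. In the class as counted, 759 steps, the barrier shifts by a median of +0.9 kcal/mol, in eight of ten steps by +0.4 kcal/mol to +1.6 kcal/mol; this step is one of the counted; it lies within that span. With a further step of the class in view, add 0.9 kcal/mol to its barrier in the gas phase to estimate the one in the conductor-like model of toluene, plus or minus 0.7 kcal/mol (so far does the span reach from its median); the margin takes up the spread of the shift: how near a continuum model comes to a real solvent is another matter; with 0.7 kcal/mol of margin on 0.9 kcal/mol, eight cases of ten share the sign of the shift, while its size runs from +0.4 kcal/mol to +1.6 kcal/mol. On the present step 12.4 kcal/mol plus 0.9 kcal/mol comes out at 13.3 kcal/mol, while the conductor-like model of toluene gives 13.5 kcal/mol, a distance of 0.2 kcal/mol, inside the margin; with nothing added the gap would be 1.1 kcal/mol.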